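In `[CH:7](COc1c(ccc(/C=C/C(Nc2cccc(c2)Cl)=O)[c:9]1)C)=[CH2:3]>>c1cc(cc(c1)Cl)NC(/C=C/c1[c:9]2c(c(C)cc1)OC[CH:7][CH2:3]2)=O`, the carbon C9 carries the unpaired electron, and both of its ring neighbours bear substituents. One neighbour holds the oxygen of the allyloxy group; the other holds an alkene chain that runs on to an amide with a chlorophenyl group on nitrogen. A methyl group stands on the ring carbon next to the oxygen-bearing one. Through that oxygen and one methylene, the allyl group reaches C7, its inner alkene carbon, and C3, its terminal methylene. Comparing the two drawings, the C3-C9 bond forms and C3-C7 drops to a single bond. In the product the unpaired electron stands on C7, and the alkene chain on the other neighbour of C9 is drawn unchanged.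

In kind, the step is a six-membered ring closure by an aryl radical onto an allyl group.

Two questions remain open from the drawings alone. How far apart are C3 and C9 at the transition state, and how long is the alkene bond in that structure? In the allyl group, the computation shows a C3-C7 separation of 1.32 Å in the path's first minimum and a C3-C7 distance of 1.35 Å in the transition structure. The carbons that close the ring show C3-C9 measuring 2.28 Å in the transition state and a C3-C9 distance of 1.51 Å at the end of the path. The former alkene bond comes out with C3-C7 of length 1.49 Å at the product end. Each of these lengths describes one structure, and the comparison is one between separate pictures.

What remains is the energy. For the figures that follow, the zero is the minimum at the start of the path, in gas-phase electronic energy. Both energies and geometries rest on a neural network potential named OrbMol v2. How high is the barrier to this closure, and what separates the two sides of the step? The closure faces a barrier of 7.8 kcal/mol. The energy balance of the step is a reaction energy of -34.0 kcal/mol between the two end minima. The barrier belongs to a single initial conformer. The potential was trained to match ωB97M-V in def2-TZVPD.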